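Bonds to make, starting from `C1CC1[N+:7](=[CH2:6])[O-:9]` and `Fc1cc(F)cc([C:2]#[CH:3])c1`: C6 and O9 each need a new bond to one of the two alkyne carbons, C2 or C3. C2 carries the difluorophenyl ring, and C3 carries a hydrogen. Nothing has to break outright as drawn. C6-N7 drops to a single bond, and C2-C3 goes from triple to double.

That leaves a fork with two possible pairings. The substituted carbon at oxygen path is `C1CC1[N+:7](=[CH2:6])[O-:9].Fc1cc(F)cc([C:2]#[CH:3])c1>>Fc1cc(F)cc([C:2]2=[CH:3][CH2:6][N:7](C3CC3)[O:9]2)c1`: C6-C3 and O9-C2 form, and in the product the aryl-bearing C2 is bonded to O9. The substituted carbon at carbon path is `C1CC1[N+:7](=[CH2:6])[O-:9].Fc1cc(F)cc([C:2]#[CH:3])c1>>Fc1cc(F)cc([C:2]2=[CH:3][O:9][N:7](C3CC3)[CH2:6]2)c1`: C6-C2 and O9-C3 form, and in the product the aryl-bearing C2 is bonded to C6. Each product is a five-membered ring of C2, C3, C6, N7 and O9, with the cyclopropyl group still on N7. The two products differ in which ring atom holds the aryl group relative to O9. At the transition state the reacting atoms form a ring of five atoms on both paths.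

For the bond changes below, bond orders are Wiberg bond orders in the IAO basis, at B3LYP-D3(BJ)/def2-SVP. Open questions for each path: how far has each new bond come at the transition state? Do the two new bonds keep pace with each other? How high is the barrier? And which of the two paths comes out with the smaller barrier?

Take the substituted carbon at oxygen path. C6-C3 has covered 40% of the way to its product bond order at the transition state of the substituted carbon at oxygen path, and O9-C2 has covered 20% of the way to its product bond order. For the pair, the two forming bonds have made 30% of their change in bond order on average. Energies enter here: the level is ωB97M-V/def2-TZVP//B3LYP-D3(BJ)/def2-SVP in the gas phase, the energies are given in electronic energy and a barrier is counted from the separated molecules, unless something else is named. At its saddle point this path has a 6.3 kcal/mol barrier in electronic energy above the separated molecules at B3LYP-D3(BJ)/def2-SVP in the gas phase on the substituted carbon at oxygen path.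

Now the substituted carbon at carbon path, with the pairing swapped. C6-C2 has covered 31% of the way to its product bond order at the transition state of the substituted carbon at carbon path, and O9-C3 has covered 35% of the way to its product bond order. For the pair, the two forming bonds have made 33% of their change in bond order on average. This path has a 9.3 kcal/mol barrier in electronic energy above the separated molecules at B3LYP-D3(BJ)/def2-SVP in the gas phase on the substituted carbon at carbon path.

Next, the two paths from their common zero. From the substituted carbon at carbon path to the substituted carbon at oxygen path the barrier in electronic energy above the separated molecules at ωB97M-V/def2-TZVP//B3LYP-D3(BJ)/def2-SVP in the gas phase goes down by 1.1 kcal/mol, from 13.4 kcal/mol to 12.3 kcal/mol. The substituted carbon at oxygen path is favoured over the substituted carbon at carbon path, of the paths computed.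

What sets the two saddle points apart? Start with how far each has come overall. The mean share of their change in bond order that the two forming bonds have made at the transition state of the substituted carbon at carbon path, 33%, and that at the transition state of the substituted carbon at oxygen path, 30%, are about the same. And where do they stand along their paths? The transition state is early in both paths. How evenly is the bonding shared between the two new bonds at each one? The synchronicity at the transition state of the substituted carbon at oxygen path, 0.67, is smaller than that at the transition state of the substituted carbon at carbon path, 0.95. Bond by bond, C6-C3 is further along than O9-C2 at the transition state of the substituted carbon at oxygen path. On the other side of the fork, O9-C3 and C6-C2 are about equally far along at the transition state of the substituted carbon at carbon path.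

The two product rings still need their energies. Closing the ring with C2 on O9 comes with a reaction energy of -52.9 kcal/mol in electronic energy between the separate, relaxed molecules of the two sides at ωB97M-V/def2-TZVP//B3LYP-D3(BJ)/def2-SVP in the gas phase on the substituted carbon at oxygen path. Closing it with C2 on C6 comes with a reaction energy of -51.9 kcal/mol in electronic energy between the separate, relaxed molecules of the two sides at ωB97M-V/def2-TZVP//B3LYP-D3(BJ)/def2-SVP in the gas phase on the substituted carbon at carbon path.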